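On seeing the structures, the forecaster judged this a cycloreversion: a four-membered lactone that should come apart into a ketene and formaldehyde.

The drawn reactant is `C[Si](C)(C)C[C@@H:5]1[CH2:6][O:7][C:4]1=O`. Its ring holds C4, C5, C6 and O7; C4 bears the carbonyl oxygen and C5 bears the trimethylsilylmethyl group. The products are the ketene `C[Si](C)(C)C[CH:5]=[C:4]=O` and formaldehyde `[CH2:6]=[O:7]`. In the drawn reaction, C5-C6 and O7-C4 break, while C5-C4 rises to a double bond and C6-O7 rises to a double bond. The ring atoms therefore divide between the two fragments: C4 and C5 go to the ketene, C6 and O7 to formaldehyde. The trimethylsilylmethyl group stays on C5 and leaves with the ketene.

The forecaster reasoned that the step would be strongly uphill, with two pi bonds and a ketene bought at the price of two sigma bonds. It reasoned that a step of this kind should have a late transition state, with substantial stretching of the ring bonds. It also argued that the barrier should reflect the same cost, and that a figure could be put on it.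

How far each ring bond would stretch was, to the forecaster, a question of charge. The forecaster reasoned that a stretching C5-C6 would leave carbanion character on C5, spread into the carbonyl as an enolate. It reasoned that C6 would take on oxocarbenium character, supported by the lone pair of O7. It concluded that C5-C6 should be the bond stretched furthest. O7-C4 was expected to remain substantially bonded, though clearly beyond a normal ester bond. The forecaster argued that the trimethylsilylmethyl group would hardly alter this, and that each of the two ring bonds could be given a length.

These expectations can now be set beside the calculation. What follows is electronic energy at ωB97M-V/def2-TZVP on geometries from B3LYP-D3(BJ)/def2-SVP in the gas phase wherever nothing else is named, with each barrier counted from the minimum at the reactant end of the path. For this fragmentation, the path has a single stage. For the overall change, the calculation arrives at a reaction energy in electronic energy between the minima at the two ends of the path at ωB97M-V/def2-TZVP//B3LYP-D3(BJ)/def2-SVP in the gas phase that comes to 35.0 kcal/mol. The climb to the saddle point comes out as a 60.4 kcal/mol barrier in electronic energy above the minimum at the reactant end of the path at ωB97M-V/def2-TZVP//B3LYP-D3(BJ)/def2-SVP in the gas phase. The blind forecast of 58.0 kcal/mol for the barrier in electronic energy above the minimum at the reactant end of the path at ωB97M-V/def2-TZVP//B3LYP-D3(BJ)/def2-SVP in the gas phase lies 2.4 kcal/mol under the calculated value.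

With the energies in place, the question moves from what the step costs to what the saddle point looks like, beginning with the ring bond C5-C6. Along the path the ring opens from a C5-C6 distance of 1.54 Å at the reactant end of the path to a C5-C6 distance of 2.39 Å at the transition state. The forecast of 2.20 Å for C5-C6 is 0.19 Å shorter than the calculated value. The other ring bond is O7-C4, and the optimised structures take it from an O7-C4 distance of 1.36 Å at the reactant end of the path to an O7-C4 distance of 1.79 Å at the transition state. The forecast of 1.80 Å for O7-C4 is 0.01 Å longer than the calculated value and counts as a hit.

The saddle point has a single imaginary frequency of 434i cm-1. The motion at this point involves both ring bonds: of the stretching of the two breaking bonds in the imaginary mode, O7-C4 makes up 83%; of the stretching of the two breaking bonds in the imaginary mode, C5-C6 makes up 17%.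

The electron distribution gives a further view of this structure. The bond orders are of Wiberg's kind, in the IAO basis and the charges are IAO charges, at B3LYP-D3(BJ)/def2-SVP. The charges can be taken atom by atom around the ring, starting from the carbonyl carbon. There, a charge of 0.52 e on C4 at the reactant end of the path sits beside a charge of 0.43 e on C4 at the transition state. At the substituted ring carbon the pair is a charge of -0.17 e on C5 at the reactant end of the path and a charge of -0.28 e on C5 at the transition state. The methylene end of the ring has a charge of -0.04 e on C6 at the reactant end of the path and a charge of 0.08 e on C6 at the transition state. The ring oxygen has a charge of -0.35 e on O7 at the reactant end of the path and a charge of -0.37 e on O7 at the transition state.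

The remaining question is how far each bond has travelled between the reactant and the saddle point. The two retained bonds stand at a C5-C4 bond order of 1.39 at the transition state and a C6-O7 bond order of 1.48. For the ring bonds the calculation shows a C5-C6 bond order of 0.30 and an O7-C4 bond order of 0.43. In terms of progress from the reactant, C5-C6 has made 70% of its change in bond order, and O7-C4 has made 61% of its change in bond order. The two breaking bonds have made 65% of their change in bond order on average, with a synchronicity of 0.93 at the transition state. The blind forecast that the transition state would be late holds: the transition state is late.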